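A: Start with what the forecaster had on the table: the two drawn structures, `N[CH:3]1[CH2:6][CH:7]1[CH:2]=O` and `N/C=C/CC=O`, the list of bonds that change, and the method. It had no geometry of the saddle point and no energy of any kind.

B: Then read me the structures as drawn.

A: The reactant is a three-membered carbon ring made of C3, C6 and C7. C3 carries the amino group, C7 carries the formyl carbon C2, and C6 is the methylene. With labels the step is `N[CH:3]1[CH2:6][CH:7]1[CH:2]=O>>N/[CH:3]=[CH:7]/[CH2:6][CH:2]=O`. The ring bond C3-C6 breaks. C7-C2 breaks as well, and C6-C2 forms, so the formyl group moves from one ring carbon to its neighbour. C3-C7 rises to a double bond in the open chain.

B: And the reacting atoms?

A: C2, C3, C6 and C7, which make a ring of four atoms at the transition state.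

B: How did the forecaster get from there to a barrier?

A: The forecaster reasoned that the shift of a carbon group across a single bond would normally be difficult. It expected two things to help. The amino group should steady positive charge on C3 as C3-C6 stretches. The formyl carbon should accept the negative charge that would gather on C6. The forecaster thought the opening of the small ring would ease the cost further, and it guessed a barrier on those grounds.

B: And the geometry?

A: The forecaster expected C3-C6 to be well stretched, since the amino group should make its cleavage easy from the start. It expected C6-C2 to be still rather long, with C6 only approaching the formyl carbon. The forecaster pictured one bond largely broken, one partly formed and one mostly intact, so it judged that the transition state would be central.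

B: Then the optimised saddle point. Take the ring bond.

A: That bond begins with C3-C6 measuring 1.50 Å at the reactant end of the path, and the saddle point has C3-C6 measuring 2.28 Å at the transition state. On this distance, the forecast of 2.10 Å for C3-C6 was 0.18 Å too short.

B: What of the new bond to the formyl carbon?

A: The calculation finds C6-C2 measuring 1.79 Å, on the way to C6-C2 measuring 1.52 Å at the product end of the path. The blind forecast of 2.20 Å for C6-C2 at the transition state was 0.41 Å too long.

B: Side by side, then?

A: C3-C6 at the transition state, 2.28 Å, is longer than C6-C2, 1.79 Å. The old link of the formyl group shows C7-C2 measuring 1.52 Å at the transition state.

B: Lengths are one yardstick. How far has each bond come in bond order?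

A: A word on definitions: the bond orders are of Wiberg's kind, in the IAO basis and the charges are IAO charges, at B3LYP-D3(BJ)/def2-SVP. By that count C3-C6 stands at 70% of its change in bond order at the transition state, and C6-C2 stands at 58% of its change in bond order. For the third bond, C7-C2 stands at 15% of its change in bond order.

B: Does the sequence along the path say the same of C7-C2?

A: Along the path C7-C2 lags behind C3-C6, and along the path C6-C2 changes before C7-C2. Even so, along the path the bonds change in one stage.

B: Where does the saddle point lie overall?

A: On average the three forming and breaking bonds stand at 48% of their change in bond order at the transition state. As to its place, the blind forecast that the transition state would be central holds: the saddle point is central.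

B: Do the charges on C3 and C6 move?

A: C3 goes from 0.01 e on C3 at the reactant end of the path to 0.08 e on C3 at the transition state. C6 goes from -0.29 e on C6 at the reactant end of the path to -0.36 e on C6 at the transition state.

B: Now the energies. State the convention once.

A: Here what follows is electronic energy at ωB97M-V/def2-TZVP on geometries from B3LYP-D3(BJ)/def2-SVP in the gas phase wherever nothing else is named, with each barrier counted from the minimum at the reactant end of the path. Between the two ends the step has a -8.3 kcal/mol reaction energy in electronic energy between the minima at the two ends of the path at ωB97M-V/def2-TZVP//B3LYP-D3(BJ)/def2-SVP in the gas phase.

B: And how high is the climb?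

A: The computed path passes over a 64.3 kcal/mol barrier in electronic energy above the minimum at the reactant end of the path at ωB97M-V/def2-TZVP//B3LYP-D3(BJ)/def2-SVP in the gas phase. The blind forecast of 38.0 kcal/mol for the barrier in electronic energy above the minimum at the reactant end of the path at ωB97M-V/def2-TZVP//B3LYP-D3(BJ)/def2-SVP in the gas phase was 26.3 kcal/mol too low.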